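On seeing `NC(N)[C:8]12[O:1]C[CH:7]1[O:5]2`, the forecaster thought of two small rings sharing one edge. A four-membered ring runs through C8, O1, a methylene carbon and C7. A three-membered ring is closed by O5 over the same two carbons, C7 and C8. C8 also carries the diaminomethyl group, and C7 carries a hydrogen. In the product `NC(N)[C:8](=[O:5])[CH:7]1C[O:1]1`, O1 sits in a three-membered ring with C7 and the methylene carbon, and O5 is the oxygen of a carbonyl group on C8. The bonds that must change can be read from the two drawings. C7-O1 forms. C7-O5 breaks. C8-O1 breaks. C8-O5 rises to a double bond.

The forecaster reasoned that the fused bicycle stores much energy and that opening it to a ketone beside a simple three-membered ring should release a good part of it. It reasoned further that the two oxygens and the two carbons are already kept near one another in a rigid frame, so that the atoms would need only a short journey to the saddle point. The forecaster concluded that the transition state would come early and that the barrier would stay moderate, below that expected of a shift in an unconstrained skeleton. For the geometry, the forecaster pictured O1 moving into a bridging position between C8 and C7. The bond from C8 to O1 should therefore be clearly lengthened at the saddle point. The bond from C7 to O5 was expected to be released only as the carbonyl develops, and the forecaster thought that it would be stretched to a smaller degree.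

The calculation locates one saddle point in which the reacting atoms C7, C8, O1 and O5 make up a ring of four atoms, and it has a single imaginary frequency of 484i cm-1. On the course of the reaction, the path has a single stage. The question of height comes next, and for it a convention is needed: the level is ωB97M-V/def2-TZVP//B3LYP-D3(BJ)/def2-SVP in the gas phase and the energies are given in electronic energy, unless something else is named; a barrier is counted from the minimum at the reactant end of the path. The dependence on the functional is given by one statement: with the saddle point and the minima on both sides kept as optimised at B3LYP-D3(BJ)/def2-SVP, the barrier in electronic energy above the minimum at the reactant end of the path in the gas phase comes to 44.2 kcal/mol at B3LYP-D3(BJ)/def2-SVP, 56.0 kcal/mol at M06-2X/def2-TZVP and 50.6 kcal/mol at ωB97M-V/def2-TZVP. Set against the last of these values, the blind forecast of 22.0 kcal/mol for the barrier in electronic energy above the minimum at the reactant end of the path at ωB97M-V/def2-TZVP//B3LYP-D3(BJ)/def2-SVP in the gas phase came out 28.6 kcal/mol too low. The other end of the path is reached with a -20.4 kcal/mol reaction energy in electronic energy between the minima at the two ends of the path at ωB97M-V/def2-TZVP//B3LYP-D3(BJ)/def2-SVP in the gas phase.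

The geometry is taken bond by bond, beginning with the bond that O1 gives up. The reactant minimum has a C8-O1 distance of 1.41 Å at the reactant end of the path, and the optimised saddle point has a C8-O1 distance of 1.73 Å at the transition state. For this migrating bond, the forecast of 1.95 Å for C8-O1 came out 0.22 Å too long. The motion along the imaginary mode is also centred here: C8-O1 makes up 68% of the stretching of the three forming and breaking bonds in the imaginary mode. The other breaking bond starts from a C7-O5 distance of 1.45 Å at the reactant end of the path and reaches a C7-O5 distance of 2.16 Å at the transition state. The forecast of 1.70 Å for C7-O5 came out 0.46 Å too short. Side by side, C7-O5 at the transition state, 2.16 Å, is longer than C8-O1, 1.73 Å. The new bond shows a C7-O1 distance of 2.00 Å at the transition state, to be set beside a C7-O1 distance of 1.42 Å at the product end of the path.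

Lengths alone do not tell how far each bond has changed, and bond orders are the remaining measure; the charges are IAO charges and the bond orders are of Wiberg's kind, in the IAO basis, at B3LYP-D3(BJ)/def2-SVP. In these terms C7-O5 stands at 60% of its change in bond order at the transition state, and C8-O1 stands at 49% of its change in bond order. For the forming bond, C7-O1 stands at 24% of its change in bond order. The carbonyl in the making appears as C8-O5 with a bond order of 1.42. The spread among the bonds is summarised by a synchronicity of 0.77 at the transition state, and on average the three forming and breaking bonds stand at 44% of their change in bond order at the transition state. As to where the saddle point lies on the path, the blind forecast that the transition state would be early does not hold: this is a central transition state.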